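The bonds that have to be made and broken are read from the labelled reaction `CCOC(=O)[C:1]#[N+:6][S-:2].COC(=O)[C:9]#[C:3]C(F)(F)F>>CCOC(=O)[c:1]1[n:6][s:2][c:3](C(F)(F)F)[c:9]1C(=O)OC`. As drawn, from left to right, this step is a 1,3-dipolar cycloaddition of a nitrile sulfide to an alkyne. Two bonds have to be made, C1-C9 and S2-C3, and no connection between two atoms is severed. The nitrile sulfide offers a chain of three reacting atoms: C1 is joined to N6 by a triple bond, and N6 is joined to S2 by a single bond. The formal positive charge stands on N6 and the formal negative charge on S2. C1 carries an ethyl ester group through its carbonyl carbon, and N6 and S2 bear no substituent. The alkyne offers two reacting atoms, C9 and C3, joined by a triple bond. Both carbons are substituted: C9 carries a methyl ester group and C3 a trifluoromethyl group. The two ends of the alkyne therefore differ, and the labels fix the pairing. C1, the carbon end of the nitrile sulfide, binds C9, the carbon with the methyl ester group. S2, the sulfur end, binds C3, the carbon with the trifluoromethyl group. The ester groups and the trifluoromethyl group take part in no bond change. New in the product is a five-membered ring of C1, N6, S2, C3 and C9, closed by C1-C9 and S2-C3. In that ring neither C1-N6 nor C9-C3 is drawn as a triple bond. The formal charges are gone, the two ester groups stand on neighbouring ring carbons, and the trifluoromethyl group stands on the ring carbon bonded to sulfur. Barriers from the complex of the two partners, in electronic energy, in the gas phase, on geometries optimised at B3LYP-D3(BJ)/def2-SVP. At B3LYP-D3(BJ)/def2-SVP the saddle point lies 1.5 kcal/mol below the separated molecules and above the complex to which they first bind, 8.9 kcal/mol below them: the barriers here count from that complex. One caution: in a basis of this size each partner borrows the other's basis functions once the two are close, which lowers the complex and the transition state by a few kcal/mol against the separated molecules (basis-set superposition). Between B3LYP-D3(BJ)/def2-SVP and B3LYP-D3(BJ)/def2-TZVP this step's barrier moves by -0.1 kcal/mol: from 7.4 kcal/mol to 7.3 kcal/mol. The 363 steps of its class computed alike show +0.5 kcal/mol in the median for that change, eight of ten between -0.4 kcal/mol and +1.0 kcal/mol: this step lies inside that span. The class's median move, +0.5 kcal/mol, is small: what counts on a next step of this class computed alike is the allowance: the barrier at B3LYP-D3(BJ)/def2-SVP with the median added came within 0.9 kcal/mol of the barrier at B3LYP-D3(BJ)/def2-TZVP in eight of ten or more of these steps. This step's own sum, 7.9 kcal/mol, misses its barrier at B3LYP-D3(BJ)/def2-TZVP by 0.6 kcal/mol: within the allowance; without the median added the miss is 0.1 kcal/mol; this step is itself among the 363 steps counted.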